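The forecaster saw the drawn structures, the list of bonds that change, and the method to be applied; it saw no geometry, no energy and no bond order. The reaction is `[CH2:3]=[N+:7]=[N-:4].COC(=O)CN1C(=O)[CH:9]=[CH:2]C1=O>>COC(=O)CN1C(=O)[C@@H:9]2[CH2:3][N:7]=[N:4][C@@H:2]2C1=O`. As drawn, partner A is `[CH2:3]=[N+:7]=[N-:4]`, which bears C3, N4 and N7, and partner B is `COC(=O)CN1C(=O)[CH:9]=[CH:2]C1=O`, which bears C2 and C9. In the drawn product the three atoms C3, N7 and N4 are joined to the two ring carbons C9 and C2 of the imide. The bonds C3-C9 and N4-C2 form, and C9-C2 drops to a single bond. The new ring is fused to the imide ring, and the ester group sits on the substituent at the imide nitrogen, away from the reacting carbons.

The forecaster reasoned that partner A would act as the nucleophilic component through its carbon end. It thought that the double bond of partner B, with a carbonyl group at either end, would accept electron density readily. The forecaster concluded that the carbon-carbon contact should be the tighter of the two at the saddle point and that the nitrogen-carbon contact should remain more open. The forecaster assumed that the distant ester group would have no electronic part at C9 or C2. The forecaster judged that additions of this kind should have barriers of moderate height, and it expected the acceptor character of partner B to reduce the value further. It reasoned that counting from a complex and including the entropic cost would set the final figure. The forecaster pictured both forming bonds as still distant from their final lengths, and it expected an early saddle point.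

The geometry comes before the energies. In the optimised saddle point the reacting atoms form a ring of five atoms, and along the path the bonds change in one stage. The carbon-carbon contact appears as C3-C9 measuring 2.15 Å at the transition state, against C3-C9 measuring 1.55 Å at the product end of the path. For this distance, the blind forecast of 2.20 Å for C3-C9 at the transition state is 0.05 Å longer than the calculated value and counts as a hit. The second contact is found as N4-C2 measuring 2.37 Å, and the same bond ends as N4-C2 measuring 1.50 Å at the product end of the path. The blind forecast of 2.50 Å for N4-C2 at the transition state is 0.13 Å longer than the calculated value and counts as a hit.

Distances alone leave open how much bonding has developed, and here a convention is needed: by bond order is meant the Wiberg bond order in the IAO basis, by charge the IAO charge, at B3LYP-D3(BJ)/def2-SVP. On that scale, C3-C9 has covered 39% of the way to its product bond order at the transition state, and N4-C2 has covered 25% of the way to its product bond order. The bonds that give up order appear as C3-N7 with a bond order of 1.28, C9-C2 with a bond order of 1.48 and N7-N4 with a bond order of 2.34. The calculation also assigns a synchronicity of 0.78 at the transition state. For the pair of new bonds, the two forming bonds have made 32% of their change in bond order on average at the transition state. Regarding the position of the saddle point on the path, the blind forecast that the transition state would be early holds: the saddle point is early.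

The energies need their own convention: what follows is free energy (harmonic, 1 atm) at ωB97M-V/def2-TZVP on geometries from B3LYP-D3(BJ)/def2-SVP in the gas phase wherever nothing else is named, with each barrier counted from the complex of the two partners. A decomposition of the electronic barrier is available, in which the 16.3 kcal/mol of electronic energy to distort partner A, the 7.7 kcal/mol of electronic energy to distort partner B and the electronic interaction energy of -23.5 kcal/mol between them add up to the barrier of 0.5 kcal/mol in electronic energy above the separated molecules at B3LYP-D3(BJ)/def2-SVP in the gas phase. Between the two fragments, the electronic distortion energy of partner A at B3LYP-D3(BJ)/def2-SVP in the gas phase, 16.3 kcal/mol, is larger than that of partner B, 7.7 kcal/mol. Across the whole step the computed result is a reaction energy of -28.1 kcal/mol in free energy (harmonic, 1 atm) between the minima at the two ends of the path at ωB97M-V/def2-TZVP//B3LYP-D3(BJ)/def2-SVP in the gas phase. What remains is the height of the saddle point, for which the calculation gives a barrier in free energy (harmonic, 1 atm) above the complex of the two partners at ωB97M-V/def2-TZVP//B3LYP-D3(BJ)/def2-SVP in the gas phase that comes to 13.9 kcal/mol. On this quantity, the blind forecast of 15.0 kcal/mol for the barrier in free energy (harmonic, 1 atm) above the complex of the two partners at ωB97M-V/def2-TZVP//B3LYP-D3(BJ)/def2-SVP in the gas phase lies 1.1 kcal/mol over the calculated value and counts as a hit.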